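Reactant end of the path, the anion as drawn: `Fc1cc(F)c[c:6]([C:4](=[O:3])[N-:1][Br:9])c1`. Walk the chain outward from the ring. Ring carbon C6 carries the carbonyl carbon C4. C4 holds O3 by a double bond and N1 by a single bond. N1 has the formal negative charge and carries Br9 as its other partner. Two fluorine atoms sit on the ring, each meta to C6, and the reaction leaves both where they are.

The full step, labels kept, is `Fc1cc(F)c[c:6]([C:4](=[O:3])[N-:1][Br:9])c1>>Fc1cc(F)c[c:6]([N:1]=[C:4]=[O:3])c1.[Br-:9]`.

The step drawn here, read from left to right, is a Hofmann rearrangement of an N-haloamide anion to an isocyanate and a halide ion.

Now compare the two sides atom by atom. On the right, N1 is bonded to C6 and to C4, and C4 stands between N1 and O3 with a double bond to each. Br9 is a free ion carrying the negative charge. So C6-N1 forms, C6-C4 breaks and N1-Br9 breaks, and C4-N1 rises to a double bond. Counting neighbours makes the change plain: C4 has C6, O3 and N1 on the left, only O3 and N1 on the right. The ring has moved from C4 over to N1, and its partner at C6 is the one thing about it that differs between the two sides. The overall charge is minus one on both sides, on N1 at the left and on Br9 at the right. N1 is the atom where everything meets: it gains C6, loses Br9 and tightens its tie to C4.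

Some bookkeeping for later me. Barriers are counted from the minimum at the reactant end of the path; unless something else is named they are given in electronic energy, in a conductor-like polarizable continuum model of water, at B3LYP-D3(BJ)/ma-def2-SVP (with p functions on hydrogen); the geometries were optimised in that medium too. The bond orders are of Wiberg's kind, in the IAO basis.

Look at C6-N1, C6-C4 and N1-Br9: at 2% of the stretch of the path in which the bonds change the electronic energy at B3LYP-D3(BJ)/ma-def2-SVP (with p functions on hydrogen) in a conductor-like polarizable continuum model of water is 4.9 kcal/mol above the minimum at the reactant end of the path, with C6-N1 at 2.31 Å (bond order 0.04), C6-C4 at 1.55 Å (0.89), N1-Br9 at 2.06 Å (0.87).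

Where does the transition state lie? The transition state comes at 43% of the stretch of the path in which the bonds change. How high is it? The calculation puts the climb at a barrier of 17.9 kcal/mol in electronic energy above the minimum at the reactant end of the path at B3LYP-D3(BJ)/ma-def2-SVP (with p functions on hydrogen) in a conductor-like polarizable continuum model of water. Beside it stands a barrier of 21.9 kcal/mol in electronic energy above the minimum at the reactant end of the path at ωB97M-V/def2-TZVP//B3LYP-D3(BJ)/ma-def2-SVP (with p functions on hydrogen) in a conductor-like polarizable continuum model of water.

How far have the bonds come there? The three forming and breaking bonds have made 44% of their change in bond order at the transition state, on average: by that measure (under 40% early, over 60% late) it is central; where it lies on the way, in per cent of the stretch, is another measure.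

Do the bonds change together or one after the other? Along the path N1-Br9 changes before C6-N1, and along the path C6-C4 lags behind N1-Br9. And at the transition state itself, which of them stands ahead? At the transition state, N1-Br9 is further along than C6-N1, and at the transition state, C6-C4 is less advanced than N1-Br9.

The path has a single stage.

Now back to C6-N1, C6-C4 and N1-Br9: at 76% of the stretch of the path in which the bonds change the electronic energy at B3LYP-D3(BJ)/ma-def2-SVP (with p functions on hydrogen) in a conductor-like polarizable continuum model of water is 11.6 kcal/mol below the minimum at the reactant end of the path, with C6-N1 at 1.48 Å (bond order 0.89), C6-C4 at 1.96 Å (0.13), N1-Br9 at 2.95 Å (0.01). At 76% of that stretch the path is not yet at its end: the energy there lies 30.7 kcal/mol above the minimum at the product end of the path. The calculation gives a reaction energy of -42.3 kcal/mol in electronic energy between the minima at the two ends of the path at B3LYP-D3(BJ)/ma-def2-SVP (with p functions on hydrogen) in a conductor-like polarizable continuum model of water.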